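Look at the drawing and ask what sits on the reacting atoms: `COC(=O)[c:5]1nc[cH:1][n:4][n:6]1.N#C[C:7]#[C:8]C#N>>COC(=O)[c:5]1nc[cH:1][c:8](C#N)[c:7]1C#N.[N:4]#[N:6]`. On the left, C5 carries the methyl ester group and C1 a single hydrogen, while C7 and C8 each carry a cyano group. The step drawn here, read from left to right, is a Diels-Alder reaction of a triazine or pyridazine with an alkyne in which dinitrogen leaves in the same kinetic step. From the saddle point the path followed at this level leads down to the aromatic ring and dinitrogen and passes the bicyclic adduct's geometry without stopping at a minimum.

What are the two molecules on the left? One is a triazine, a six-membered ring of three nitrogen atoms and three carbon atoms. In it, N4 and N6 are neighbours, with N6 bonded to C5 and N4 bonded to C1. The third ring nitrogen stands between C5 and an unlabelled ring carbon. The other molecule is the alkyne, a chain of four carbon atoms capped by two nitrogen atoms. It has the same group at both ends, so C7 and C8 are alike as drawn.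

And on the right? You find two molecules again: a pyridine, which is a six-membered ring of one nitrogen atom and five carbon atoms, and dinitrogen.

What is new on the product side? Two bonds form, C5-C7 and C1-C8. The two alkyne carbons are now ring atoms, and the ring runs from C5 through C7 and C8 to C1, with a cyano group on each of the two new ring members. The triple bond C7-C8 of the left side is a ring bond on the right.

What is gone? Two bonds break, C5-N6 and N4-C1. N4 and N6 leave the ring as one molecule, joined to each other by a triple bond.

By reaction energy is meant the difference between the separate, relaxed molecules of the two sides; one set of geometries, optimised at B3LYP-D3(BJ)/def2-SVP, serves both levels; the energies are electronic, in the gas phase. This step's reaction energy is -96.6 kcal/mol at B3LYP-D3(BJ)/def2-SVP and -104.2 kcal/mol at ωB97M-V/def2-TZVP: the reaction energy shifts by -7.6 kcal/mol. Over 156 counted steps of this class, the median shift is -2.1 kcal/mol, with eight of ten between -3.2 kcal/mol and -1.1 kcal/mol; this step, one of those counted, lies under that span. For a further step of this class, take 2.1 kcal/mol off the value at B3LYP-D3(BJ)/def2-SVP, and the result estimates that step's reaction energy at ωB97M-V/def2-TZVP, allowing 1.1 kcal/mol, as far as that span reaches from the median; it is the shift's spread that the margin measures: how near either level comes to the true value is another matter. Applied to this step, the rule turns -96.6 kcal/mol into -98.7 kcal/mol (less 2.1 kcal/mol), where ωB97M-V/def2-TZVP gives -104.2 kcal/mol; the difference, 5.5 kcal/mol, is outside the margin.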